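Which bonds have to be made and broken in `COC(=O)[C:5]1=[CH:8][C@H:7]2[C@H](C)[C@@H](CO)[C@@H:2]1[O:6][C:4]2=O>>COC(=O)[C:5]1=[CH:2][C@H](CO)[C@@H](C)[CH:7]=[CH:8]1.O=[C:4]=[O:6]`? C7-C4 and C2-O6 break, and each double bond that is new on the right stands between two atoms already joined on the left.

The step drawn here, read from left to right, is a retro-Diels-Alder loss of carbon dioxide from the bicyclic adduct of a 2-pyrone and an alkene.

What is the reactant? In `COC(=O)[C:5]1=[CH:8][C@H:7]2[C@H](C)[C@@H](CO)[C@@H:2]1[O:6][C:4]2=O` the carbons C2 and C7 are the two bridgeheads, and three bridges of two atoms each link them. One bridge is C5 and C8, joined by a double bond. One is the lactone unit of O6 and C4. The third is a pair of saturated carbons: the one bonded to C7 bears a methyl group, and the one bonded to C2 bears a hydroxymethyl group.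

What sits at the reacting atoms? C2 bears one hydrogen and is bonded to O6, to C5 and to the carbon with the hydroxymethyl group. C7 bears one hydrogen and is bonded to C4, to C8 and to the carbon with the methyl group. C4 is a carbonyl carbon, with its doubly bonded oxygen beside O6. C5 bears the methyl ester group, and C8 bears one hydrogen.

What is new on the product side? There are two molecules. Carbon dioxide, `O=[C:4]=[O:6]`, holds C4 and O6, and O6-C4 rises to a double bond. The other molecule, `COC(=O)[C:5]1=[CH:2][C@H](CO)[C@@H](C)[CH:7]=[CH:8]1`, is a cyclohexadiene: C7-C8 and C5-C2 rise to double bonds, and C8-C5 drops to a single bond.

The two barriers are taken from the reactant at its lowest located minimum; one level serves throughout, B3LYP-D3(BJ)/def2-SVP, for geometries and harmonic frequencies too; free energies are for an ideal gas at 1 atm, 298.15 K; in this class one molecule passes through the saddle point. A Gibbs free energy of activation adds to the electronic barrier the changes in zero-point energy, thermal enthalpy and, times minus the temperature, entropy. -2.9 kcal/mol: that is the correction of this step, whose barrier is 33.4 kcal/mol in electronic energy and 30.5 kcal/mol in free energy. The entropy term alone comes to -0.7 kcal/mol: a single molecule keeps its translation and nearly all its rotation on the way to the saddle point. 244 steps counted for the class: a median correction of -3.0 kcal/mol, four in five between -3.5 kcal/mol and -2.6 kcal/mol; this step's correction lies inside that range. Taking 3.0 kcal/mol off the electronic barrier of each of these steps gave the one in free energy to within 0.5 kcal/mol in at least four cases in five: the margin to keep. Here: 30.4 kcal/mol with the median correction, 30.5 kcal/mol by the calculation: 0.1 kcal/mol apart, inside the margin.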